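I start from the drawing: `C[Se:2]c1ccncc1.C[C:6](=[O:3])[O:7][OH:8]>>C[Se@@:2](c1ccncc1)=[O:8].C[C:6]([OH:3])=[O:7]`.

Se2 carries a methyl group and a pyridine ring, joined at the ring carbon opposite the ring nitrogen. Se2 has no oxygen on it yet. On the other partner, O8 is the end of an oxygen-oxygen chain and carries H8. O7 links O8 to C6. C6 also holds O3, drawn as a carbonyl oxygen, and a methyl group.

Now I compare the two sides and commit to the changes. Se2-O8 forms. H8-O3 forms. The O8-H8 bond breaks. O8-O7 breaks. So two bonds form and two break. C6-O3 drops to a single bond, and O7-C6 rises to a double bond. H8 ends up on O3, and O8 ends up on Se2.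

The step drawn here, read from left to right, is an oxidation of a selenide to the selenoxide by a peracid.

That fixes the step. Three things stay open. How high is the saddle point? How far does that number differ from level to level? And where do the products lie at each level?

The saddle point and the minima on both sides come from optimisation at B3LYP-D3(BJ)/def2-SVP. Every other level is a single point on those structures.

Barriers are counted from the separated molecules; unless something else is named they are given in electronic energy, in the gas phase, at B3LYP-D3(BJ)/def2-SVP.

I take the shifts one at a time, and I start with the dispersion term. At B3LYP-D3(BJ)/def2-SVP, in electronic energy, the D3(BJ) dispersion term lowers the barrier, counted from the separated molecules, by 3.9 kcal/mol.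

Next I stay with the same dispersion-corrected name and change the basis set. Set against B3LYP-D3(BJ)/def2-SVP, B3LYP-D3(BJ)/def2-TZVP//B3LYP-D3(BJ)/def2-SVP moves the barrier, counted from the separated molecules, by 0.8 kcal/mol, which counts as about the same, both in electronic energy in the gas phase.

Now I turn to M06-2X/def2-TZVP. Set against B3LYP-D3(BJ)/def2-SVP, M06-2X/def2-TZVP//B3LYP-D3(BJ)/def2-SVP raises the barrier, counted from the separated molecules, by 15.0 kcal/mol, both in electronic energy in the gas phase.

That leaves ωB97M-V/def2-TZVP. Set against B3LYP-D3(BJ)/def2-SVP, ωB97M-V/def2-TZVP//B3LYP-D3(BJ)/def2-SVP raises the barrier, counted from the separated molecules, by 11.6 kcal/mol, both in electronic energy in the gas phase.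

Those are the shifts. What are the barriers themselves? I write them down in one line, so that I can see each level beside its number. Level after level on the same structures (the saddle point and the minima on both sides, from B3LYP-D3(BJ)/def2-SVP), the barrier in electronic energy above the separated molecules in the gas phase reads 4.5 kcal/mol at B3LYP-D3(BJ)/def2-SVP, 8.4 kcal/mol at B3LYP/def2-SVP, 3.5 kcal/mol at B3LYP-D3(BJ)/6-31G(d), 5.3 kcal/mol at B3LYP-D3(BJ)/def2-TZVP, 19.5 kcal/mol at M06-2X/def2-TZVP and 16.1 kcal/mol at ωB97M-V/def2-TZVP.

Now the other end of the step, with the levels in the same order. I begin from the level of the geometry, where the calculation has a -22.4 kcal/mol reaction energy between the separate, relaxed molecules of the two sides, in electronic energy at B3LYP-D3(BJ)/def2-SVP in the gas phase. Next in line stands a -21.5 kcal/mol reaction energy between the separate, relaxed molecules of the two sides, in electronic energy at B3LYP/def2-SVP//B3LYP-D3(BJ)/def2-SVP in the gas phase. Then comes a -21.4 kcal/mol reaction energy between the separate, relaxed molecules of the two sides, in electronic energy at B3LYP-D3(BJ)/6-31G(d)//B3LYP-D3(BJ)/def2-SVP in the gas phase. I note down a -29.5 kcal/mol reaction energy between the separate, relaxed molecules of the two sides, in electronic energy at B3LYP-D3(BJ)/def2-TZVP//B3LYP-D3(BJ)/def2-SVP in the gas phase. Beside it I write a -28.4 kcal/mol reaction energy between the separate, relaxed molecules of the two sides, in electronic energy at M06-2X/def2-TZVP//B3LYP-D3(BJ)/def2-SVP in the gas phase. The series closes with a -28.1 kcal/mol reaction energy between the separate, relaxed molecules of the two sides, in electronic energy at ωB97M-V/def2-TZVP//B3LYP-D3(BJ)/def2-SVP in the gas phase.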